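Student: When someone quotes "the barrier" of this cycloaddition, which number do they mean?

Tutor: Let us begin with the two molecules as they are drawn. The diene `CO[C:7]([CH:4]=[CH2:9])=[CH2:6]` carries a methoxy group on C7, and its two methylene ends are C9 and C6. Its partner `O=C[C:2](Br)=[CH2:8]` has a bromine atom and an aldehyde group on C2, while C8 is an unsubstituted methylene end. In the product `CO[C:7]1=[CH:4][CH2:9][CH2:8][C@@:2](Br)(C=O)[CH2:6]1` two new bonds are present: C9-C8 forms and C6-C2 forms. C9-C4, C7-C6 and C8-C2 each drop to a single bond, and C4-C7 rises to a double bond. At the transition state the reacting atoms form a ring of six atoms, the diene is s-cis, and the approach is endo. C2 ends up bonded to four different groups, bromine and the aldehyde among them.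

Now to your question, which splits in two. From which starting point is the height counted? And what does each level of theory give for the same geometries? We need a convention to begin with: the level is ωB97M-V/def2-TZVP//B3LYP-D3(BJ)/def2-SVP in the gas phase and the energies are given in electronic energy, unless something else is named; a barrier is counted from the separated molecules.

With that convention, the saddle point stands at a barrier of 16.8 kcal/mol in electronic energy above the separated molecules at ωB97M-V/def2-TZVP//B3LYP-D3(BJ)/def2-SVP in the gas phase.

The two partners also form a complex on their way to the saddle point, and that complex is a second possible zero. Counting from it, the calculation finds a barrier of 19.9 kcal/mol in electronic energy above the complex of the two partners at ωB97M-V/def2-TZVP//B3LYP-D3(BJ)/def2-SVP in the gas phase. How far apart do the two zeros lie? As computed, counted from the complex of the two partners the barrier in electronic energy at B3LYP-D3(BJ)/def2-SVP in the gas phase is 5.5 kcal/mol higher than counted from the separated molecules. The depth of the complex is no sharp number here: in a double-zeta basis close partners borrow each other's basis functions, and that lowers both the complex and the transition state by a few kcal/mol against the separated molecules.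

That leaves the level of theory. Keeping every structure as it is, on the geometries optimised at B3LYP-D3(BJ)/def2-SVP, the saddle point's and those of the minima on both sides, the barrier in electronic energy above the separated molecules in the gas phase comes to 8.4 kcal/mol at B3LYP-D3(BJ)/def2-SVP, 17.7 kcal/mol at B3LYP/6-31G(d), 12.0 kcal/mol at M06-2X/6-31G(d), 16.5 kcal/mol at ωB97X-D/def2-TZVP and 16.8 kcal/mol at ωB97M-V/def2-TZVP. What remains is to take the shifts one at a time. For one, going from B3LYP-D3(BJ)/def2-SVP to B3LYP/6-31G(d)//B3LYP-D3(BJ)/def2-SVP, in electronic energy in the gas phase, raises the barrier, counted from the separated molecules, by 9.3 kcal/mol. For the next, going from B3LYP-D3(BJ)/def2-SVP to M06-2X/6-31G(d)//B3LYP-D3(BJ)/def2-SVP, in electronic energy in the gas phase, raises the barrier, counted from the separated molecules, by 3.7 kcal/mol. And for a third, going from B3LYP-D3(BJ)/def2-SVP to ωB97X-D/def2-TZVP//B3LYP-D3(BJ)/def2-SVP, in electronic energy in the gas phase, raises the barrier, counted from the separated molecules, by 8.1 kcal/mol.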